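Exam question: for the step `C/[CH:6]=[CH:8]/[CH2:2][O:5]/[CH:4]=[CH:9]\c1ccc(C#N)cc1>>C[C@@H:6]([CH:8]=[CH2:2])[C@H:9](c1ccc(C#N)cc1)[CH:4]=[O:5]`, which bonds change, in what sequence, and how high is the barrier?

Start with the ether as drawn. O5 is bonded to two carbons. On one side stands the methylene carbon C2, which is joined to C8; C8 is double-bonded to C6, and C6 carries a methyl group. On the other side stands C4, double-bonded to C9, and C9 carries a benzene ring with a cyano group in the para position. C8, C2 and C4 carry only hydrogen besides their neighbours in the chain, and the six atoms C6, C8, C2, O5, C4 and C9 make up an open chain. In the product `[CH2:2]=[CH:8][C@H:6](C)[C@@H:9]([CH:4]=[O:5])c1ccc(C#N)cc1`, C6 keeps its methyl group and has a bond to C9, which keeps its ring. C4 is an aldehyde carbon, and C8 and C2 make up a vinyl group.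

The step drawn here, read from left to right, is a Claisen-type [3,3]-sigmatropic rearrangement of an allyl vinyl or allyl aryl ether, sulfide or amine.

C9-C6 forms and O5-C2 breaks. C4-O5 rises to a double bond and C2-C8 rises to a double bond, while C9-C4 drops to a single bond and C8-C6 drops to a single bond. At the transition state the reacting atoms form a ring of six atoms, in a chair shape.

Here the level is B3LYP-D3(BJ)/def2-SVP in the gas phase, energies are told in electronic energy and a barrier is measured from the minimum at the reactant end of the path, save where something else is named. By bond order is meant the Wiberg bond order in the IAO basis.

The two bonds to watch along the computed path are C9-C6 and O5-C2. In the calculation, 23% into the stretch of the path in which the bonds change, the electronic energy at B3LYP-D3(BJ)/def2-SVP in the gas phase stands at 21.3 kcal/mol above the minimum at the reactant end of the path; C9-C6 is 2.68 Å long (bond order 0.11), O5-C2 is 1.84 Å long (0.56).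

Where does the transition state lie? The transition state comes at 40% of the stretch of the path in which the bonds change. That saddle point carries a 23.9 kcal/mol barrier at B3LYP-D3(BJ)/def2-SVP in the gas phase, in electronic energy, above the minimum at the reactant end of the path. Right beside it stands a 30.5 kcal/mol barrier at ωB97M-V/def2-TZVP//B3LYP-D3(BJ)/def2-SVP in the gas phase, in electronic energy, above the minimum at the reactant end of the path.

How far have the forming and breaking bonds got at that saddle point? At the transition state the two forming and breaking bonds stand, on average, at 45% of their change in bond order; under 40% counts as early and over 60% as late, so it is central; the per cent of the stretch measures something else, the place on the way.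

Which of the two has come further there? At the transition state, C9-C6 is less advanced than O5-C2.

Do C9-C6 and O5-C2 change together or one after the other? Along the path O5-C2 changes before C9-C6. In numbers, O5-C2 reaches half of its change at 29% of the stretch of the path in which the bonds change, and C9-C6 reaches half of its change at 63% of that stretch. Along the path the bonds change in one stage.

Look again at C9-C6 and O5-C2 on the far side of the saddle point. There, 77% into the stretch of the path in which the bonds change, the electronic energy at B3LYP-D3(BJ)/def2-SVP in the gas phase stands at 13.9 kcal/mol above the minimum at the reactant end of the path; C9-C6 is 2.02 Å long (bond order 0.63), O5-C2 is 2.46 Å long (0.07). At 77% of that stretch the path is not yet at its end: the energy there lies 21.8 kcal/mol above the minimum at the product end of the path. For the whole step the calculation gives a reaction energy of -7.9 kcal/mol at B3LYP-D3(BJ)/def2-SVP in the gas phase, in electronic energy, between the minima at the two ends of the path.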